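Two bonds have to break in `O=[C:10]1[O:6][C@@H:7]2[CH:5]=[CH:8][C@@:2]1(Cl)[C:9](c1ccco1)=[CH:3]2>>O=[C:10]=[O:6].Cl[c:2]1[cH:8][cH:5][cH:7][cH:3][c:9]1-c1ccco1`: C2-C10 and C7-O6. The step drawn here, read from left to right, is a retro-Diels-Alder loss of carbon dioxide from the bicyclic adduct of a 2-pyrone and an alkyne.

What is the molecule on the left? It is a bicycle with C2 and C7 as its bridgeheads, joined by three bridges of two atoms each: C10 and O6, C8 and C5, C9 and C3. The bridge through C10 and O6 is a lactone: C10 carries a carbonyl oxygen and is bonded to C2, and O6 is bonded to C7. Each of the other two bridges holds one drawn double bond.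

What sits at the reacting atoms? C2 carries a chlorine atom and no hydrogen, and C7 carries one hydrogen. C9, a neighbour of C2, carries a furan ring, attached through the carbon beside the furan oxygen.

What stands on the right? There are two separate molecules. One is carbon dioxide, made of C10, O6 and the carbonyl oxygen. The other is a single benzene ring of C2, C8, C5, C7, C3 and C9, in that order, which bears the chlorine and the furan ring on adjacent carbons.

Which bonds are new? No pair of atoms is joined on the right that was unjoined on the left. O6-C10 rises to a double bond. Each of the six bonds of the benzene ring already stands in the bicycle, where four of them are drawn single and two double.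

A reaction energy is the difference between the separate, relaxed molecules of the two sides; one set of geometries, optimised at B3LYP-D3(BJ)/def2-SVP, serves both levels; the comparison is of electronic energies in the gas phase. This step's reaction energy is -51.8 kcal/mol at B3LYP-D3(BJ)/def2-SVP and -57.3 kcal/mol at B3LYP-D3(BJ)/def2-TZVP; the shift is -5.5 kcal/mol. Within the class, over 367 counted steps, the median shift is -5.2 kcal/mol and eight of ten fall between -6.1 kcal/mol and -4.8 kcal/mol; this step is among those counted and lies inside that span. For a further step of this class, the reaction energy at B3LYP-D3(BJ)/def2-TZVP is estimated as the one at B3LYP-D3(BJ)/def2-SVP less 5.2 kcal/mol; the margin is 0.9 kcal/mol, as far as that span reaches from the median; the margin is on the shift between the two levels alone, not on how accurate either level is. This step by the rule: -51.8 kcal/mol less 5.2 kcal/mol comes to -57.0 kcal/mol, against -57.3 kcal/mol at B3LYP-D3(BJ)/def2-TZVP; 0.3 kcal/mol apart, inside the margin. This step's reaction energy is better taken from ωB97M-V/def2-TZVP, which on the same geometries gives -48.0 kcal/mol.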